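The reaction as drawn is `Cc1ccc(C(C)(C)[CH:8]=[O+:2][BH3-:9])cc1>>Cc1ccc(C(C)(C)[CH2:8][O:2][BH2:9])cc1`. The step drawn here, read from left to right, is a hydride shift from boron to carbon in the Lewis adduct of a borane and a carbonyl compound. The carbonyl carbon C8 carries one hydrogen and is bonded to a neighbouring carbon that bears two methyl groups and a para-methylphenyl ring. The carbonyl oxygen O2 is bonded to C8 by a double bond and also to boron B9, which holds three hydrogens, H9 among them. In the reactant, O2 carries a formal positive charge and B9 a formal negative charge, and the adduct as a whole is neutral. H9 passes from B9 to C8: the H9-C8 bond forms and the B9-H9 bond breaks. C8-O2 drops to a single bond, and the product has no formal charge on O2 or B9. In the product, C8 is a methylene carbon between O2 and the carbon with the two methyl groups and the ring. O2 links C8 and B9 through two single bonds, and B9, with two hydrogens, has three neighbours. The product is an alkoxyborane. The level is B3LYP-D3(BJ)/def2-SVP throughout, and the kind of energy is electronic; the geometries are those optimised in the gas phase, and a solvent model enters by single-point energies on them; a barrier is counted from the reactant at its lowest located minimum. From a conductor-like polarizable continuum model of acetonitrile to the SMD (solvation model based on density) continuum model of acetonitrile this step's barrier goes from 18.4 kcal/mol to 18.9 kcal/mol, and the shift is +0.5 kcal/mol. In the class as counted, 257 steps, eight of ten shifts lie from +0.3 kcal/mol to +0.8 kcal/mol, around a median of +0.6 kcal/mol; this step belongs to those counted and lies within that span. When a further step of the class is taken up, to get the barrier in the SMD model of acetonitrile, add 0.6 kcal/mol to the one in the conductor-like model of acetonitrile, the margin being 0.3 kcal/mol (so far does the span reach from its median); the margin takes up the spread of the shift: how near a continuum model comes to a real solvent is another matter. On the present step 18.4 kcal/mol plus 0.6 kcal/mol comes out at 19.0 kcal/mol, beside 18.9 kcal/mol computed in the SMD model of acetonitrile; the gap, 0.1 kcal/mol, lies inside the margin; the barrier in the conductor-like model of acetonitrile, left as it is, lies 0.5 kcal/mol from the value computed in the SMD model of acetonitrile.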